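The forecaster saw the drawn structures and the bonds that change, and it saw the level and the medium. Every number of the calculation stayed hidden from it.

The step as drawn is `Br[C:8]([CH:7]=[CH2:5])=[CH2:2].COC(C[CH:1]=[O:4])OC>>COC(C[C@H:1]1[CH2:5][CH:7]=[C:8](Br)[CH2:2][O:4]1)OC`. As drawn, from left to right, this step is a hetero-Diels-Alder reaction of a diene with a heterodienophile. Partner A is `[CH2:5]=[CH:7][C:8](=[CH2:2])Br`, which bears C2, C5, C7 and C8, and partner B is `COC(C[CH:1]=[O:4])OC`, which bears C1 and O4.

Read the labels the way you would read a drawing at the desk. C2 and C5 are the two end carbons of the diene, C7 and C8 are its two inner carbons, and the bromine stands on C8. C1 is the aldehyde carbon and O4 is its oxygen. One methylene joins C1 to the acetal carbon with its two methoxy groups. Two new bonds form: C5-C1 and C2-O4. C7-C8 rises to a double bond. C5-C7 drops to a single bond, C8-C2 drops to a single bond and C1-O4 drops to a single bond. The ring of the product holds six atoms, O4, C1, C5, C7, C8 and C2, and the bromine stays on C8.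

The forecaster reasoned that the aldehyde was an ordinary one with no activating group. It thought the bromine would do little either way. It reasoned that neither partner would be strongly polarized toward the other, and it expected a slow thermal reaction. It argued that the barrier would depend on how well the diene and the carbonyl paired up, and that the loss of freedom when two molecules became one would add to it in free energy. The forecaster reasoned that the aldehyde carbon would be the electrophilic site and C5 the nucleophilic one, though it was probably mistaken about C5, as the usual picture makes C2 the more nucleophilic end of this diene. It expected C5-C1 to be the shorter forming bond at the transition state, and it expected C2-O4 at the less reactive oxygen end to be the longer one. The forecaster pictured a central transition state that would sit midway along the path.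

Now to the computed structures, and to the carbon-carbon bond to begin with. The computed product has C5-C1 measuring 1.53 Å at the product end of the path. The saddle point shows C5-C1 measuring 2.05 Å at the transition state. The forecast of 2.08 Å for C5-C1 is 0.03 Å longer than the calculated value and counts as a hit.

The carbon-oxygen bond comes next. The computed product has C2-O4 measuring 1.41 Å at the product end of the path. The saddle point shows C2-O4 measuring 2.01 Å at the transition state. For the oxygen end, the forecast of 2.25 Å for C2-O4 is 0.24 Å longer than the calculated value.

One note on terms: by bond order is meant the Wiberg bond order in the IAO basis, by charge the IAO charge, at B3LYP-D3(BJ)/def2-SVP. How far along the path do the forming bonds stand? The saddle point shows C5-C1 with a bond order of 0.46 at the transition state and C2-O4 with a bond order of 0.38. C5-C1 has made 46% of its change in bond order, and C2-O4 has made 38% of its change in bond order. On average the two forming bonds stand at 42% of their change in bond order. The blind forecast that the transition state would be central holds: the transition state is central.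

Around the ring, the carbon chain of partner A shows C7-C8 with a bond order of 1.40 at the transition state, C5-C7 with a bond order of 1.41 and C8-C2 with a bond order of 1.46. The carbonyl of partner B comes with C1-O4 with a bond order of 1.43.

Motion over the saddle comes as a single imaginary frequency of 560i cm-1, and along the path the bonds change in one stage. C5-C1 makes up 60% of the stretching of the two forming bonds in the imaginary mode, and C2-O4 makes up 40% of the stretching of the two forming bonds in the imaginary mode.

The charge on each partner is the next thing to look at. Partner A has given up 0.15 e of charge at the transition state, and partner B has taken up 0.15 e of charge at the transition state. For the diene end that bonds to oxygen the calculation has C2 with a charge of -0.28 e at the reactant end of the path and C2 with a charge of -0.14 e at the transition state. The oxygen itself has O4 with a charge of -0.39 e at the reactant end of the path and O4 with a charge of -0.44 e at the transition state. For the orbitals of the two partners, the gap from the HOMO of partner A to the LUMO of partner B at B3LYP-D3(BJ)/def2-SVP, 6.0 eV, is larger than the gap from the HOMO of partner B to the LUMO of partner A at B3LYP-D3(BJ)/def2-SVP, 5.6 eV.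

That leaves the energies. The setting, unless another is named: free energy (low modes after Grimme, 1 M), ωB97X-D/def2-TZVP//B3LYP-D3(BJ)/def2-SVP, the gas phase, with a barrier measured from the separated molecules. Pulling the partners into their transition-state shapes has a price, and here the electronic distortion energy of partner B at B3LYP-D3(BJ)/def2-SVP in the gas phase, 13.7 kcal/mol, is smaller than that of partner A, 26.2 kcal/mol. Against that price stands an electronic interaction energy of -19.3 kcal/mol between the two distorted partners at the transition state at B3LYP-D3(BJ)/def2-SVP in the gas phase. For the whole step, from start to finish, the calculation has a -10.5 kcal/mol reaction energy in free energy (low modes after Grimme, 1 M) between the separate, relaxed molecules of the two sides at ωB97X-D/def2-TZVP//B3LYP-D3(BJ)/def2-SVP in the gas phase.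

The climb to the saddle point comes out first as a 20.5 kcal/mol barrier in electronic energy above the separated molecules at B3LYP-D3(BJ)/def2-SVP in the gas phase. The last figure for this climb is a 41.1 kcal/mol barrier in free energy (low modes after Grimme, 1 M) above the separated molecules at ωB97X-D/def2-TZVP//B3LYP-D3(BJ)/def2-SVP in the gas phase. The blind forecast of 37.0 kcal/mol for the barrier in free energy (low modes after Grimme, 1 M) above the separated molecules at ωB97X-D/def2-TZVP//B3LYP-D3(BJ)/def2-SVP in the gas phase lies 4.1 kcal/mol under the calculated value.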